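Let us begin with what the drawing gives us. On the board we have the diene `CO/[CH:1]=[CH:7]/[CH:5]=[CH2:8]`, with its methoxy group on C1, a terminal carbon, and a methylene end at C8. Facing it we draw the aldehyde `N#Cc1cccc([CH:4]=[O:2])c1`, and beside it the aldehyde `FC(F)[CH:4]=[O:2]`. These two differ in one group, and that group sits on C4, the carbonyl carbon, an atom that gains a bond. In the 3-cyanophenyl member C4 carries the aryl ring; in the difluoromethyl member it carries a carbon with two fluorine atoms. Two bonds form, C1-C4 and C8-O2, and we arrive at a six-membered ring, drawn here for the 3-cyanophenyl member: `CO[C@@H:1]1[CH:7]=[CH:5][CH2:8][O:2][C@@H:4]1c1cccc(C#N)c1`. C4-O2, C1-C7 and C5-C8 drop to single bonds, and C7-C5 gains double-bond character.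

The forecaster reasoned that the barrier would depend mostly on how electrophilic C4 would be. The two fluorine atoms should pull through the sigma framework and leave the carbonyl with no conjugation to stabilise it. The forecaster thought that the cyano group would also pull from the meta position. Conjugation with the aryl ring should stabilise that aldehyde and partly offset this pull. The forecaster expected the difluoromethyl member to have the lower barrier, and it estimated how wide the gap would be.

The setting, unless another is named: electronic energy, ωB97M-V/def2-TZVP//B3LYP-D3(BJ)/def2-SVP, the gas phase, with a barrier measured from the separated molecules. On the order of the two members, the blind forecast that the difluoromethyl member would have the lower barrier holds: the barrier in electronic energy above the separated molecules at ωB97M-V/def2-TZVP//B3LYP-D3(BJ)/def2-SVP in the gas phase for the 3-cyanophenyl member, 26.6 kcal/mol, is higher than that for the difluoromethyl member, 24.3 kcal/mol. The blind forecast of 3.0 kcal/mol for the gap by which the difluoromethyl member would lie below the other, both barriers taken in electronic energy above the separated molecules at ωB97M-V/def2-TZVP//B3LYP-D3(BJ)/def2-SVP in the gas phase, came out 0.7 kcal/mol too large, which counts as a hit. Across the pair, the barrier in electronic energy above the separated molecules at ωB97M-V/def2-TZVP//B3LYP-D3(BJ)/def2-SVP in the gas phase of the difluoromethyl member lies 2.3 kcal/mol below that of the 3-cyanophenyl member.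

Now we turn to each transition state. By bond order is meant the Wiberg bond order in the IAO basis, by charge the IAO charge, at B3LYP-D3(BJ)/def2-SVP. Looking at progress and at the diene's substituted end, the two members are about the same in the mean share of their change in bond order that the two forming bonds have made and the charge on C1, all at the transition state. The transition state is central in both members.

We go to C4, the atom that carries the change. The 3-cyanophenyl member shows 0.10 e on C4 at the transition state of the 3-cyanophenyl member, and the difluoromethyl member shows 0.08 e on C4 at the transition state of the difluoromethyl member. The carbonyl oxygen comes next: the charge on O2 at the transition state of the 3-cyanophenyl member, -0.39 e, is more positive than that at the transition state of the difluoromethyl member, -0.43 e. Moving to the other end of the diene, the 3-cyanophenyl member has -0.11 e on C8 at the transition state of the 3-cyanophenyl member, and the difluoromethyl member has -0.13 e on C8 at the transition state of the difluoromethyl member.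

How evenly do the bonds change? The synchronicity at the transition state of the difluoromethyl member, 0.96, is larger than that at the transition state of the 3-cyanophenyl member, 0.81. And where does the step end? The reaction energy in electronic energy between the separate, relaxed molecules of the two sides at ωB97M-V/def2-TZVP//B3LYP-D3(BJ)/def2-SVP in the gas phase for the 3-cyanophenyl member, -18.7 kcal/mol, is higher than that for the difluoromethyl member, -27.8 kcal/mol.

We close on the method that gave the geometries: the barrier in electronic energy above the separated molecules at B3LYP-D3(BJ)/def2-SVP in the gas phase for the 3-cyanophenyl member, 19.8 kcal/mol, is higher than that for the difluoromethyl member, 16.7 kcal/mol.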